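What happens in this step, `[H]/[N:8]=[C:6]1/[CH:1]=[C:7](C)O[C:2]1=C>>C=[C:2]1O[C:7]1(C)[CH:1]=[C:6]=[NH:8]`, and how much energy does it take?

Good question, and we can get a long way by reading the drawing. Take the reactant on the left of the arrow. C2 carries a methylene end and is bonded to the ring oxygen and to C6. C6 carries the imine nitrogen N8, which bears one hydrogen. Next to C6 stands C1, a methine carbon with a double bond to C7. C7 carries a methyl group and is bonded to the ring oxygen. The ring in this molecule has five atoms, and one of them is oxygen.

Now the right side of the arrow. C7 still carries its methyl group, and it is now bonded to C2 as well. C2 keeps its methylene end. The oxygen is bonded to C2 and C7 on both sides of the arrow. C2 and C7 sit on either side of that oxygen, so the new bond closes across it. The ring in this molecule has three atoms. C1 and C6 stand outside the new ring, and a chain of cumulated double bonds runs from C1 through C6 to N8. So C2-C7 forms and C2-C6 breaks. In the same step C6-C1 rises to a double bond and C7-C1 drops to a single bond.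

What should one expect from these structures alone? The forecaster reasoned that the three-membered ring and the cumulated chain would both cost a great deal of energy. The forecaster expected a strongly uphill step, so the transition state should be late. The forecaster reasoned that C2-C6 would change before C2-C7, because the breaking bond should have to stretch before the new bond could engage. The forecaster judged that no intermediate could exist between the stretched bond and the closed ring, so the path should run in one stage. The forecaster inferred a figure for the barrier from the ring, the chain and the unfavourable shift.

Now we can walk the path and see what the calculation makes of all this. Before we set out, note that what follows is electronic energy at B3LYP-D3(BJ)/def2-SVP in the gas phase wherever nothing else is named, with each barrier counted from the minimum at the reactant end of the path. The bond orders are of Wiberg's kind, in the IAO basis and the charges are IAO charges.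

The atom to watch is C2, which holds the bond that breaks and the bond that forms. 3% into the stretch of the path in which the bonds change, the electronic energy at B3LYP-D3(BJ)/def2-SVP in the gas phase stands at 39.5 kcal/mol above the minimum at the reactant end of the path; C2-C7 is 2.05 Å long (bond order 0.03), C2-C6 is 1.65 Å long (0.91).

Where does the saddle point itself lie along this stretch? The transition state comes at 59% of the stretch of the path in which the bonds change. As for its position, the blind forecast that the transition state would be late does not hold: judged by how far the bond changes have come, the transition state is central.

How high does the path go? The calculation gives a barrier of 92.9 kcal/mol in electronic energy above the minimum at the reactant end of the path at B3LYP-D3(BJ)/def2-SVP in the gas phase. Beside it stands a barrier of 92.4 kcal/mol in electronic energy above the minimum at the reactant end of the path at ωB97M-V/def2-TZVP//B3LYP-D3(BJ)/def2-SVP in the gas phase. On this height, the blind forecast of 50.0 kcal/mol for the barrier in electronic energy above the minimum at the reactant end of the path at B3LYP-D3(BJ)/def2-SVP in the gas phase came out 42.9 kcal/mol too low.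

Do the two bonds on C2 change together or one after the other? Compare the mark that each bond sets on the stretch. C2-C6 reaches half of its change at 51% of the stretch of the path in which the bonds change. C2-C7 reaches half of its change at 55% of that stretch. C2-C6 and C2-C7 are about equally far along at the transition state. The blind forecast that C2-C6 would change before C2-C7 along the path stays open: the calculation does not settle it.

Now the shape of the path. The forecast that the path would run in one stage holds: along the path the bonds change in one stage.

Take one more look at the same two bonds on C2, this time on the far side of the saddle point. 74% into the stretch of the path in which the bonds change, the electronic energy at B3LYP-D3(BJ)/def2-SVP in the gas phase stands at 87.5 kcal/mol above the minimum at the reactant end of the path; C2-C7 is 1.63 Å long (bond order 0.76), C2-C6 is 2.14 Å long (0.20). At 74% of that stretch the path is not yet at its end: the energy there lies 40.3 kcal/mol above the minimum at the product end of the path. The step has a reaction energy of 47.2 kcal/mol in electronic energy between the minima at the two ends of the path at B3LYP-D3(BJ)/def2-SVP in the gas phase.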